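Let us put the step on the board: `CSc1ccc([N:7]=[N+:6]=[N-:8])cc1.C/[CH:2]=[CH:1]\C=O>>CSc1ccc([N:7]2[N:6]=[N:8][C@@H:2](C)[C@H:1]2C=O)cc1`.

The forecaster's first thought on these structures would be about which ends meet. The forecaster mistakenly gave N8 the largest share of the azide's nucleophilic character, which belongs to the substituted nitrogen, N7; it expected C2 to be the electrophilic end of the conjugated system. The forecaster reasoned that the para thioether on the aryl group should help this flow of charge.

The step drawn here, read from left to right, is a 1,3-dipolar cycloaddition of an azide to an alkene. Partner A is `CSc1ccc([N:7]=[N+:6]=[N-:8])cc1`, which bears N6, N7 and N8, and partner B is `C/[CH:2]=[CH:1]\C=O`, which bears C1 and C2.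

We read the drawing slowly. N7 carries the aryl group with its para methylthio group. C2 carries the methyl group, and C1 carries the aldehyde group. N7-C1 forms and N8-C2 forms, so a ring of five atoms closes: N7, N6, N8, C2 and C1. In the drawn product N7-N6 drops to a single bond, and C1-C2 drops to a single bond as well.

The forecaster concluded that N8-C2 should be the more developed of the two new bonds at the transition state, with N7-C1 the less developed. The methyl group on C2 should push back a little, and that should keep the imbalance moderate. The forecaster pictured both new bonds still long and the ring still open at the transition state; it concluded that this transition state should be early. The forecaster argued that the azide must bend on the way up; it also reasoned that the cis arrangement on the alkene should add a cost as the methyl and aldehyde groups meet the incoming azide. It judged the barrier from those two costs.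

Now we turn to the calculation, one item at a time. We start at the transition state, where the reacting atoms form a ring of five atoms. The carbonyl group on C1 stands s-trans there, with its oxygen on the side of its bond to C1 away from the double bond C1-C2.

The optimised structure has N7-C1 at 2.21 Å at the transition state, and the forecast of 2.35 Å for N7-C1 came out 0.14 Å too long, which counts as a hit. The other new bond comes in with N8-C2 at 1.98 Å. The forecast of 2.18 Å for N8-C2 came out 0.20 Å too long. The closed ring has N7-C1 at 1.46 Å at the product end of the path and N8-C2 at 1.48 Å.

How far have the bonds come in electronic terms? To talk about that we fix one convention: charges are IAO charges and bond orders are Wiberg bond orders in the IAO basis, at B3LYP-D3(BJ)/def2-SVP. The forming bonds reach an N7-C1 bond order of 0.29 at the transition state and an N8-C2 bond order of 0.45. N7-C1 has made 30% of its change in bond order, and N8-C2 has made 46% of its change in bond order. The other changing bonds show an N7-N6 bond order of 1.41, a C1-C2 bond order of 1.41 and an N6-N8 bond order of 2.02; N6-N8 is drawn as a double bond on both sides, but its computed order changes. The two forming bonds have made 38% of their change in bond order on average. The calculation adds a synchronicity of 0.78 at the transition state. At the transition state, N7-C1 is less advanced than N8-C2. Along the path the bonds change in one stage. Where on the path does that leave the transition state? The blind forecast that the transition state would be early holds: this is an early transition state.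

Now the orbitals of the two separate partners. Partner A offers the HOMO of partner A at -5.7 eV at B3LYP-D3(BJ)/def2-SVP and the LUMO of partner A at -1.0 eV at B3LYP-D3(BJ)/def2-SVP. Partner B offers the HOMO of partner B at -6.9 eV at B3LYP-D3(BJ)/def2-SVP and the LUMO of partner B at -1.7 eV at B3LYP-D3(BJ)/def2-SVP. The gap from the HOMO of partner B to the LUMO of partner A at B3LYP-D3(BJ)/def2-SVP, 5.9 eV, is larger than the gap from the HOMO of partner A to the LUMO of partner B at B3LYP-D3(BJ)/def2-SVP, 3.9 eV.

We come to the height of the step, and for that we need the terms of the energies. Unless something else is named, an energy here is an electronic energy at ωB97M-V/def2-TZVP on geometries from B3LYP-D3(BJ)/def2-SVP in the gas phase, and a barrier is counted from the separated molecules. Across the whole step we write down a reaction energy in electronic energy between the separate, relaxed molecules of the two sides at ωB97M-V/def2-TZVP//B3LYP-D3(BJ)/def2-SVP in the gas phase that comes to -28.6 kcal/mol. The medium comes next on the board. Going from the gas phase to the SMD (solvation model based on density) continuum model of acetonitrile at B3LYP-D3(BJ)/def2-SVP, in electronic energy, moves the barrier, counted from the separated molecules, by 0.5 kcal/mol, which counts as about the same. Going from the gas phase to the SMD (solvation model based on density) continuum model of toluene at B3LYP-D3(BJ)/def2-SVP, in electronic energy, moves the barrier, counted from the separated molecules, by 0.6 kcal/mol, which counts as about the same. For the climb itself, with the saddle point and the minima on both sides kept as optimised at B3LYP-D3(BJ)/def2-SVP, the barrier in electronic energy above the separated molecules in the gas phase comes to 12.7 kcal/mol at B3LYP-D3(BJ)/def2-SVP, 12.4 kcal/mol at PBE0-D3(BJ)/def2-SVP, 17.3 kcal/mol at ωB97X-D/6-311+G(d,p), 17.3 kcal/mol at ωB97X-D/def2-SVP and 18.2 kcal/mol at ωB97M-V/def2-TZVP. The blind forecast of 19.5 kcal/mol for the barrier in electronic energy above the separated molecules at ωB97M-V/def2-TZVP//B3LYP-D3(BJ)/def2-SVP in the gas phase came out 1.3 kcal/mol too high, which counts as a hit.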